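Bonds to make and break in `COC(=O)C[C:6]#[N+:1][N-:3]/[C:2](OC)=[N:9]/C>>COC(=O)C[c:6]1[n:9](C)[c:2](OC)[n:3][n:1]1`: C6-N9 is the one to make, and the list to break is empty as drawn. As drawn, from left to right, this step is a ring closure of an N-imidoyl nitrile imine to a 4H-1,2,4-triazole. Now the reactant, atom by atom. At one end stands C6, triple-bonded to N1 and carrying a methylene group that bears the methyl ester. N1 has the formal plus charge, and N3, bonded to it, has the formal minus charge. N3 is joined to C2, which carries a methoxy group and a double bond to N9, and N9 carries a methyl group. Closing the chain rewrites the bonds between these atoms. C6-N1 goes from triple in the reactant to double in the product. N3-C2 rises to a double bond. C2-N9 drops to a single bond. What is new in the product is a five-membered ring of C6, N9, C2, N3 and N1, with both formal charges gone. C6 now bears N9 and N1 in the ring and the methylene group outside it, and N9 is a ring nitrogen with its methyl group. Geometries from B3LYP-D3(BJ)/def2-SVP; on them electronic energies in the gas phase, barriers from the reactant at its lowest located minimum. This step's barrier is 4.5 kcal/mol at B3LYP-D3(BJ)/def2-SVP and 4.8 kcal/mol at B3LYP-D3(BJ)/def2-TZVP: it moves by +0.3 kcal/mol. In its class the 65 steps computed alike have a median move of -0.2 kcal/mol; eight of ten are found in the span from -0.5 kcal/mol to +0.2 kcal/mol: this step lies over the upper end of that span. Little comes from the class's median move, -0.2 kcal/mol, so look to the allowance; on a next step computed alike the B3LYP-D3(BJ)/def2-SVP barrier and the class's median together estimate the barrier that B3LYP-D3(BJ)/def2-TZVP would give, allowance 0.4 kcal/mol: among the steps counted the allowance covered eight of ten or more. If nothing is added, this step's barrier at B3LYP-D3(BJ)/def2-SVP is 0.3 kcal/mol off the one at B3LYP-D3(BJ)/def2-TZVP; adding the median gives 4.3 kcal/mol and leaves 0.5 kcal/mol: outside the allowance; for this one step adding the median widens the miss. The 65 steps counted include this step.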